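The forecaster saw two drawings and a list of bonds. The starting molecule is `C[O:7][C:6](=[O:3])/[CH:5]=N/O`, a methyl ester whose carbonyl carbon C6 carries the carbonyl oxygen O3, the methoxy oxygen O7 and the oxime carbon C5. The drawings on the other side are `[O+:3]#[C-:6]` and `C[O:7]/[CH:5]=N/O`. It also had the level of theory and the medium. It had no geometry, no energy and no bond order.

What must happen can be read off the drawings. C5-O7 forms. C6-C5 breaks, and C6-O7 breaks as well. C6 leaves with O3 alone, and the methoxy group ends up on the carbon that used to be its neighbour's neighbour. C5, C6 and O7 make up a ring of three atoms at the saddle point, and O3 sits outside that ring.

How high did the forecaster think the climb would be? The forecaster reasoned that a lone pair on the migrating oxygen could bridge the two carbons, which it thought would ease the shift. It also reasoned that the oxime carbon should accept an attacking oxygen readily. Against this, the forecaster argued that giving up a carbon-carbon bond and a carbon-oxygen bond at once should be costly, and that no surroundings would help a polar bridged structure.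

What did it picture for the geometry? The forecaster expected the new bond to be stretched beyond an ordinary carbon-oxygen bond at the saddle point. It expected the carbon-carbon bond to be stretched clearly as well. The forecaster judged that bond making and bond breaking would be balanced, and that the departing fragment would be only partly formed. From this it concluded that the saddle point would lie in the middle of the path.

Now the optimised geometry, beginning with the bond that closes. The saddle point has C5-O7 at 1.67 Å at the transition state, and the same contact ends as C5-O7 at 1.34 Å at the product end of the path. For this distance, the blind forecast of 1.85 Å for C5-O7 at the transition state came out 0.18 Å too long.

Next comes the link between C6 and C5. The path starts with C6-C5 at 1.50 Å at the reactant end of the path and reaches C6-C5 at 1.54 Å at the transition state. The forecast of 1.95 Å for C6-C5 came out 0.41 Å too long.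

The third side of the ring is the old ester bond. It begins as C6-O7 at 1.34 Å at the reactant end of the path and stands as C6-O7 at 1.86 Å at the transition state. The vibration that carries the molecule over the top has a single imaginary frequency of 651i cm-1.

How far has each bond come? A word on the measures used: the bond orders are of Wiberg's kind, in the IAO basis and the charges are IAO charges, at B3LYP-D3(BJ)/def2-SVP. By these measures C5-O7 stands at 47% of its change in bond order at the transition state, and C6-O7 stands at 59% of its change in bond order. For the carbon-carbon bond, C6-C5 stands at 14% of its change in bond order. Set side by side, the bond order of C6-O7 at the transition state, 0.45, is smaller than that of C6-C5, 0.86. Outside the ring, the calculation finds a C6-O3 bond order of 2.17 at the transition state. On the sequence, along the path C6-O7 changes before C6-C5, and the path runs in one stage.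

Where on the path does the saddle point then lie? Over the ring as a whole, the three forming and breaking bonds have made 40% of their change in bond order on average at the transition state. On its position, the blind forecast that the transition state would be central holds: the transition state is central.

The energy remains. Its convention comes once: what follows is electronic energy at ωB97M-V/def2-TZVP on geometries from B3LYP-D3(BJ)/def2-SVP in the gas phase wherever nothing else is named, with each barrier counted from the minimum at the reactant end of the path. Between the two ends the computed difference is a 7.3 kcal/mol reaction energy in electronic energy between the minima at the two ends of the path at ωB97M-V/def2-TZVP//B3LYP-D3(BJ)/def2-SVP in the gas phase. The climb to the three-membered saddle point comes out as a barrier of 80.5 kcal/mol in electronic energy above the minimum at the reactant end of the path at ωB97M-V/def2-TZVP//B3LYP-D3(BJ)/def2-SVP in the gas phase. As to that height, the blind forecast of 62.0 kcal/mol for the barrier in electronic energy above the minimum at the reactant end of the path at ωB97M-V/def2-TZVP//B3LYP-D3(BJ)/def2-SVP in the gas phase came out 18.5 kcal/mol too low.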